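Take the frontier orbital energies of the two molecules in `O=[C:1]=[C:5](Cl)Cl.CC[C:3]#[C:7]C1OCCO1>>CC[C:3]1=[C:7](C2OCCO2)[C:5](Cl)(Cl)[C:1]1=O`. Partner A is `O=[C:1]=[C:5](Cl)Cl`, which bears C1 and C5, and partner B is `CC[C:3]#[C:7]C1OCCO1`, which bears C3 and C7. The calculation places the HOMO of partner A at -6.5 eV at B3LYP-D3(BJ)/def2-SVP and the LUMO of partner A at -2.6 eV at B3LYP-D3(BJ)/def2-SVP. Beside them stand the HOMO of partner B at -6.9 eV at B3LYP-D3(BJ)/def2-SVP and the LUMO of partner B at 0.7 eV at B3LYP-D3(BJ)/def2-SVP. Which pairing of a filled orbital with an empty one is the closer? The gap from the HOMO of partner A to the LUMO of partner B at B3LYP-D3(BJ)/def2-SVP, 7.2 eV, is larger than the gap from the HOMO of partner B to the LUMO of partner A at B3LYP-D3(BJ)/def2-SVP, 4.4 eV.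

The step drawn here, read from left to right, is a [2+2] cycloaddition of a ketene with an alkyne to a cyclobutenone. What does the drawing demand? Two new bonds form, C5-C7 and C1-C3. C3-C7 is drawn triple on the left and double on the right, and C5-C1 is drawn double on the left and single on the right. The product holds a four-membered ring. As for the neighbours, C5 carries two chlorines, C1 carries the oxygen, C3 carries the ethyl group, and C7 carries the ring with two oxygens.

Does charge travel from partner B to partner A on the way to the saddle point? The bond orders are of Wiberg's kind, in the IAO basis and the charges are IAO charges, at B3LYP-D3(BJ)/def2-SVP. Partner B has given up 0.31 e of charge at the transition state, and partner A has taken up 0.31 e of charge at the transition state. What happens at C1, the carbon that carries the oxygen? Its record runs from a charge of 0.41 e on C1 at the reactant end of the path to a charge of 0.29 e on C1 at the transition state.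

How long are the two forming bonds at the saddle point? The optimised structure has C5-C7 at 2.78 Å and C1-C3 at 1.74 Å. The finished ring has C5-C7 measuring 1.51 Å at the product end of the path and C1-C3 measuring 1.50 Å. Have both come equally far? At the transition state, C5-C7 is less advanced than C1-C3. In terms of bond order, C5-C7 has covered 11% of the way to its product bond order at the transition state, and C1-C3 has covered 53% of the way to its product bond order. And what of the two multiple bonds of the starting molecules? The same structure has a bond order of 1.43 for C5-C1 and a bond order of 2.23 for C3-C7. Where, then, does this point lie on the path? On average the two forming bonds stand at 32% of their change in bond order, and this is an early transition state.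

How high is the climb to it? Unless something else is named, barriers are counted from the separated molecules and given in electronic energy, in the gas phase, at PBE0-D3(BJ)/def2-TZVP//B3LYP-D3(BJ)/def2-SVP. The climb comes out as a 6.3 kcal/mol barrier at PBE0-D3(BJ)/def2-TZVP//B3LYP-D3(BJ)/def2-SVP in the gas phase, in electronic energy, above the separated molecules. And where does the step end? The calculation closes the step with a -62.9 kcal/mol reaction energy at PBE0-D3(BJ)/def2-TZVP//B3LYP-D3(BJ)/def2-SVP in the gas phase, in electronic energy, between the separate, relaxed molecules of the two sides.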